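Diazomethane, `[CH2:7]=[N+:5]=[N-:2]`, offers two reacting ends: C7 carries two hydrogens, and the terminal nitrogen N2 carries no substituent and bears the formal negative charge, with the formal positive charge on the central nitrogen N5. In the alkyne, `c1ccc([C:6]#[CH:4])nc1`, the triple bond joins C6 and C4: C6 carries the pyridine ring, bonded through the ring carbon next to the ring nitrogen, and C4 carries one hydrogen. The product side is the single molecule `c1ccc([C:6]2=[CH:4][N:2]=[N:5][CH2:7]2)nc1`. The step drawn here, read from left to right, is a 1,3-dipolar cycloaddition of a diazo compound to an alkyne. Two bonds form: C7-C6 joins the diazo carbon to the alkyne carbon with the pyridine ring, and N2-C4 joins the terminal nitrogen to the alkyne carbon with the hydrogen. No link between two atoms is gone, but C7-N5 drops to a single bond, and C6-C4, drawn triple on the left, is a double bond on the right. The new ring has five atoms, in the sequence C6, C4, N2, N5, C7, and the product bears no formal charges. In that ring, C7 is a methylene group between N5 and C6, C6 has the pyridine ring as its substituent, and C4 has one hydrogen. The two levels differ in how the energy is computed, not in the structures: the geometries are those of B3LYP-D3(BJ)/def2-SVP; all energies are electronic energies in the gas phase; each reaction energy is taken between the separate, relaxed molecules of the two sides. For this step the calculation gives a reaction energy of -55.9 kcal/mol at M06-2X/def2-TZVP and of -60.0 kcal/mol at ωB97M-V/def2-TZVP; that is a shift of -4.1 kcal/mol. For this class (479 counted steps), the shift has a median of -5.3 kcal/mol, eight of ten from -6.2 kcal/mol to -4.4 kcal/mol; this step, one of those counted, lies over that span. On a further step of the class, its reaction energy at M06-2X/def2-TZVP less 5.3 kcal/mol stands for the one at ωB97M-V/def2-TZVP, give or take 0.9 kcal/mol, as far as that span reaches from the median; it is the shift's spread that the margin measures: how near either level comes to the true value is another matter. Worked on this step, -55.9 kcal/mol less 5.3 kcal/mol makes -61.2 kcal/mol; the value computed at ωB97M-V/def2-TZVP is -60.0 kcal/mol, a gap of 1.2 kcal/mol, outside the margin.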